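Which groups sit on or next to the reacting atoms? The step as drawn is `COc1ccc([C:2]2=[C:7](C#N)[C:1](=[O:8])[C:3](=[O:4])[O:5]2)cc1>>COc1ccc([C:2]([C:7](C#N)=[C:1]=[O:8])=[O:5])cc1.[C-:3]#[O+:4]`.

The step drawn here, read from left to right, is a loss of carbon monoxide from a furan-2,3-dione to an alpha-oxoketene.

What stands on the left? It is a five-membered ring with one oxygen atom, a carbon-carbon double bond and two adjacent carbonyl groups. C2 bears a para-methoxyphenyl group, and C7, its partner in the ring double bond, bears a cyano group. C1 carries the ketone oxygen O8. C3, with its carbonyl oxygen O4, stands between C1 and the ring oxygen O5: it is the ester carbonyl of the ring.

What stands on the right? There are two molecules, the open-chain ketene `COc1ccc(C(=O)C(=C=O)C#N)cc1` and carbon monoxide `[C-:3]#[O+:4]`. The ketene holds every atom of the reactant apart from C3 and O4, which make up the carbon monoxide.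

Which bonds are gone? O5-C3 breaks and C3-C1 breaks. These are the two ring bonds at C3, and with them the ring is open.

Which bonds are new? No pair of atoms that is apart on the left is bonded on the right; the new bonds are new in kind. O5-C2 rises to a double bond, the carbonyl of an aryl ketone. C1-C7 rises to a double bond, the carbon-carbon bond of the ketene. C7-C2 drops to a single bond. C3-O4, drawn double in the ring, is the triple bond of carbon monoxide, with a formal negative charge on C3 and a formal positive charge on O4.

In this class one molecule becomes two; both reaction energies are differences between the separate, relaxed molecules of the two sides, product side less reactant side; the geometries, the harmonic frequencies and the energies all come from one level, B3LYP-D3(BJ)/def2-SVP in the gas phase; each species counts as an ideal gas at 1 atm, 298.15 K. For this step the calculation gives a reaction energy of 28.5 kcal/mol in electronic energy and of 12.4 kcal/mol in free energy: its correction is -16.1 kcal/mol. The entropy term alone comes to -13.5 kcal/mol: two molecules move and turn freely where one did, and what was vibration is now free motion; zero-point energy and thermal enthalpy make up the other -2.6 kcal/mol of the correction. Over 8,144 computed steps of every class in which one molecule becomes two (up to 24 non-hydrogen atoms), the corrections have their median at -15.1 kcal/mol; -17.1 kcal/mol to -13.3 kcal/mol holds four in five; for a step whose class is not counted, that gives: electronic reaction energy less 15.1 kcal/mol, margin 2.0 kcal/mol. That margin comes from the steps counted, most of which lose a small molecule, and does not hold for every class: many steps that split a molecule take off about 18 kcal/mol. For the 350 steps counted in this class alone the correction has a median of -15.7 kcal/mol and spans -16.2 kcal/mol to -14.9 kcal/mol in four cases of five; the step told here stands inside that range. To estimate the reaction energy in free energy of a further step of this class, take 15.7 kcal/mol off its electronic reaction energy and allow 0.8 kcal/mol (how far that range reaches from its median); the margins told here describe the correction's spread, not the reaction energy's accuracy. For this step the coarser estimate is 13.4 kcal/mol, the computed value 12.4 kcal/mol: 1.0 kcal/mol away, inside the coarser rule's margin of 2.0 kcal/mol. With the class's median instead, 28.5 kcal/mol less 15.7 kcal/mol makes 12.8 kcal/mol, 0.4 kcal/mol away from the computed 12.4 kcal/mol, inside the class's margin of 0.8 kcal/mol; of the two the class's rule lands nearer. On the same geometries the more reliable ωB97M-V/def2-TZVP gives this step an electronic reaction energy of +18.6 kcal/mol.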